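The bonds that have to be made and broken stand in the reaction as drawn, `CC1(C)C=N[N@+:4]2(C)[CH-:3][C@H:7]12>>CC1(C)C=N[N:4](C)[CH:3]=[CH:7]1`. N4-C7 breaks, and C3-C7 rises to a double bond. On the left, N4, C3 and C7 are the atoms of a three-membered ring, and that ring shares an edge with a five-membered ring. N4 bears a formal plus charge and C3 a formal minus charge. On the right stands a six-membered ring, with a methyl group on N4 and both formal charges gone.

Which structures carry the numbers? The saddle point of this step and the minima on both sides were optimised at B3LYP-D3(BJ)/def2-SVP, in gas phase. At the saddle point the reacting atoms form a ring of three atoms. Every other level is a single point on those geometries: B3LYP/def2-SVP, then M06-2X/def2-TZVP, then ωB97M-V/def2-TZVP. What barrier does each level give, where does the end of the path lie, and how far does each single point stand from the geometry's own level?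

How high is the barrier at the geometry's own level? Barriers are counted from the minimum at the reactant end of the path; unless something else is named they are given in electronic energy, in the gas phase, at B3LYP-D3(BJ)/def2-SVP. This step has a barrier of 14.4 kcal/mol in electronic energy above the minimum at the reactant end of the path at B3LYP-D3(BJ)/def2-SVP in the gas phase.

What do the three single points give for the same saddle point? The first finds a barrier of 14.1 kcal/mol in electronic energy above the minimum at the reactant end of the path at B3LYP/def2-SVP//B3LYP-D3(BJ)/def2-SVP in the gas phase. The second yields a barrier of 20.9 kcal/mol in electronic energy above the minimum at the reactant end of the path at M06-2X/def2-TZVP//B3LYP-D3(BJ)/def2-SVP in the gas phase. The third returns a barrier of 19.4 kcal/mol in electronic energy above the minimum at the reactant end of the path at ωB97M-V/def2-TZVP//B3LYP-D3(BJ)/def2-SVP in the gas phase.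

Where does the six-membered ring lie relative to the fused starting structure? The geometry's own level has a reaction energy in electronic energy between the minima at the two ends of the path at B3LYP-D3(BJ)/def2-SVP in the gas phase that comes to -72.4 kcal/mol. The first single point has a reaction energy in electronic energy between the minima at the two ends of the path at B3LYP/def2-SVP//B3LYP-D3(BJ)/def2-SVP in the gas phase that comes to -73.0 kcal/mol. The second has a reaction energy in electronic energy between the minima at the two ends of the path at M06-2X/def2-TZVP//B3LYP-D3(BJ)/def2-SVP in the gas phase that comes to -65.1 kcal/mol. The third has a reaction energy in electronic energy between the minima at the two ends of the path at ωB97M-V/def2-TZVP//B3LYP-D3(BJ)/def2-SVP in the gas phase that comes to -64.6 kcal/mol.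

That leaves the barrier once more, now as a distance from the geometry's own level, with the single points taken in the same order. How far does each one stand? Going from B3LYP-D3(BJ)/def2-SVP to B3LYP/def2-SVP//B3LYP-D3(BJ)/def2-SVP, in electronic energy in the gas phase, moves the barrier, counted from the minimum at the reactant end of the path, by 0.3 kcal/mol, which counts as about the same. Next, going from B3LYP-D3(BJ)/def2-SVP to M06-2X/def2-TZVP//B3LYP-D3(BJ)/def2-SVP, in electronic energy in the gas phase, raises the barrier, counted from the minimum at the reactant end of the path, by 6.4 kcal/mol. And finally, going from B3LYP-D3(BJ)/def2-SVP to ωB97M-V/def2-TZVP//B3LYP-D3(BJ)/def2-SVP, in electronic energy in the gas phase, raises the barrier, counted from the minimum at the reactant end of the path, by 5.0 kcal/mol.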